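Look at what sits on the reacting atoms as drawn: `Fc1ccc([N:9]=[N+:3]=[N-:4])cc1.C[C:8]#[C:7]C(F)F>>C[c:8]1[n:9](-c2ccc(F)cc2)[n:3][n:4][c:7]1C(F)F`. N9 of the azide carries the fluorophenyl ring, N3 stands in the middle, and the end nitrogen N4 bears no group. On the alkyne, C8 carries a methyl group and C7 a difluoromethyl group.

As drawn, from left to right, this step is a 1,3-dipolar cycloaddition of an azide to an alkyne.

Which bonds must form? Read the product: N9 is now bonded to C8 and N4 to C7, so N9-C8 and N4-C7 are the two new bonds. Where do you begin with the energies? With the geometries: the saddle point and the minima on both sides were optimised at B3LYP-D3(BJ)/def2-SVP, and at the saddle point the reacting atoms N9, N3, N4, C7 and C8 form a ring of five atoms. Every other level you meet here is a single point on those geometries.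

So what is open? How high is the barrier at each level, and how far does the number differ from one level to the next? And what happens to the reaction energy? One convention before we start: energies are given in electronic energy at B3LYP-D3(BJ)/def2-SVP in the gas phase and a barrier is counted from the complex of the two partners, unless something else is named.

Take the shifts before the barriers, beginning with the dispersion term. At B3LYP-D3(BJ)/def2-SVP, in electronic energy, the D3(BJ) dispersion term moves the barrier, counted from the complex of the two partners, by 0.1 kcal/mol: the two values count as about the same. Now try another functional on the same basis set. With B3LYP-D3(BJ)/def2-SVP as the reference, PBE0-D3(BJ)/def2-SVP//B3LYP-D3(BJ)/def2-SVP moves the barrier, counted from the complex of the two partners, by no more than 0.4 kcal/mol, in electronic energy in the gas phase: the two values count as about the same. Keep that basis set and take the next functional. With B3LYP-D3(BJ)/def2-SVP as the reference, ωB97X-D/def2-SVP//B3LYP-D3(BJ)/def2-SVP gives a barrier, counted from the complex of the two partners, that is 3.7 kcal/mol higher, in electronic energy in the gas phase. And with that functional on the other basis set? With B3LYP-D3(BJ)/def2-SVP as the reference, ωB97X-D/6-311+G(d,p)//B3LYP-D3(BJ)/def2-SVP gives a barrier, counted from the complex of the two partners, that is 4.4 kcal/mol higher, in electronic energy in the gas phase.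

Now the barriers themselves, in the same order. The geometry's own level gives a barrier of 20.2 kcal/mol at B3LYP-D3(BJ)/def2-SVP in the gas phase, in electronic energy, above the complex of the two partners. Take away the dispersion term and you have a barrier of 20.1 kcal/mol at B3LYP/def2-SVP//B3LYP-D3(BJ)/def2-SVP in the gas phase, in electronic energy, above the complex of the two partners. The next functional brings a barrier of 19.8 kcal/mol at PBE0-D3(BJ)/def2-SVP//B3LYP-D3(BJ)/def2-SVP in the gas phase, in electronic energy, above the complex of the two partners. Then comes a barrier of 23.9 kcal/mol at ωB97X-D/def2-SVP//B3LYP-D3(BJ)/def2-SVP in the gas phase, in electronic energy, above the complex of the two partners. The last level in our list has a barrier of 24.6 kcal/mol at ωB97X-D/6-311+G(d,p)//B3LYP-D3(BJ)/def2-SVP in the gas phase, in electronic energy, above the complex of the two partners.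

What about the two ends of the path? Keep the same order here too. You begin with a reaction energy of -66.5 kcal/mol at B3LYP-D3(BJ)/def2-SVP in the gas phase, in electronic energy, between the minima at the two ends of the path. Next stands a reaction energy of -65.8 kcal/mol at B3LYP/def2-SVP//B3LYP-D3(BJ)/def2-SVP in the gas phase, in electronic energy, between the minima at the two ends of the path. Then you meet a reaction energy of -75.8 kcal/mol at PBE0-D3(BJ)/def2-SVP//B3LYP-D3(BJ)/def2-SVP in the gas phase, in electronic energy, between the minima at the two ends of the path. After that comes a reaction energy of -74.3 kcal/mol at ωB97X-D/def2-SVP//B3LYP-D3(BJ)/def2-SVP in the gas phase, in electronic energy, between the minima at the two ends of the path. The list closes with a reaction energy of -69.7 kcal/mol at ωB97X-D/6-311+G(d,p)//B3LYP-D3(BJ)/def2-SVP in the gas phase, in electronic energy, between the minima at the two ends of the path.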